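How high is the barrier of the step below, and how far does that number differ from one level of theory to the next?

In `C[C:2]1(C)[C:4](=O)[O:6][C@@H:1]1C=O` a four-membered ring holds C1, C2, C4 and O6. C2 carries two methyl groups and is bonded to C4, the carbonyl carbon of the ring. O6 links C4 to C1, and C1 carries one hydrogen and the formyl group. The reaction as drawn is `C[C:2]1(C)[C:4](=O)[O:6][C@@H:1]1C=O>>C[C:2](C)=[CH:1]C=O.O=[C:4]=[O:6]`. The step drawn here, read from left to right, is a loss of carbon dioxide from a beta-lactone ([2+2] cycloreversion to an alkene). Two bonds break: C2-C4 breaks and C1-O6 breaks. C2-C1 rises to a double bond, and O6-C4 rises to a double bond. In `C[C:2](C)=[CH:1]C=O` the two methyl groups remain on C2 and the formyl group remains on C1, while `O=[C:4]=[O:6]` holds C4 and O6.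

The saddle point and the minima on both sides were optimised at B3LYP-D3(BJ)/def2-SVP, and every other level here is a single point on those geometries. What are the barrier and the reaction energy at that level, and what does each other level give for them? Barriers are counted from the reactant at its lowest located minimum; unless something else is named they are given in electronic energy, in the gas phase, at B3LYP-D3(BJ)/def2-SVP. The step carries a 40.5 kcal/mol barrier in electronic energy above the reactant at its lowest located minimum at B3LYP-D3(BJ)/def2-SVP in the gas phase. For the whole step the calculation has a -17.2 kcal/mol reaction energy in electronic energy between the separate, relaxed molecules of the two sides at B3LYP-D3(BJ)/def2-SVP in the gas phase.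

The next two levels change the basis set alone. The first of them gives a 40.0 kcal/mol barrier in electronic energy above the reactant at its lowest located minimum at B3LYP-D3(BJ)/6-31G(d)//B3LYP-D3(BJ)/def2-SVP in the gas phase. With it comes a -15.7 kcal/mol reaction energy in electronic energy between the separate, relaxed molecules of the two sides at B3LYP-D3(BJ)/6-31G(d)//B3LYP-D3(BJ)/def2-SVP in the gas phase. Set against B3LYP-D3(BJ)/def2-SVP, B3LYP-D3(BJ)/6-31G(d)//B3LYP-D3(BJ)/def2-SVP moves the barrier, counted from the reactant at its lowest located minimum, by 0.5 kcal/mol, which counts as about the same, both in electronic energy in the gas phase. The second basis set brings a 39.2 kcal/mol barrier in electronic energy above the reactant at its lowest located minimum at B3LYP-D3(BJ)/def2-TZVP//B3LYP-D3(BJ)/def2-SVP in the gas phase. The two sides then stand at a -21.5 kcal/mol reaction energy in electronic energy between the separate, relaxed molecules of the two sides at B3LYP-D3(BJ)/def2-TZVP//B3LYP-D3(BJ)/def2-SVP in the gas phase. Set against B3LYP-D3(BJ)/def2-SVP, B3LYP-D3(BJ)/def2-TZVP//B3LYP-D3(BJ)/def2-SVP lowers the barrier, counted from the reactant at its lowest located minimum, by 1.3 kcal/mol, both in electronic energy in the gas phase.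

The next pair of levels shares one density functional. The first single point of this pair yields a 48.1 kcal/mol barrier in electronic energy above the reactant at its lowest located minimum at M06-2X/6-311+G(d,p)//B3LYP-D3(BJ)/def2-SVP in the gas phase. Its energy for the whole step is a -14.4 kcal/mol reaction energy in electronic energy between the separate, relaxed molecules of the two sides at M06-2X/6-311+G(d,p)//B3LYP-D3(BJ)/def2-SVP in the gas phase. Set against B3LYP-D3(BJ)/def2-SVP, M06-2X/6-311+G(d,p)//B3LYP-D3(BJ)/def2-SVP raises the barrier, counted from the reactant at its lowest located minimum, by 7.6 kcal/mol, both in electronic energy in the gas phase. The second member of the pair yields a 48.3 kcal/mol barrier in electronic energy above the reactant at its lowest located minimum at M06-2X/def2-TZVP//B3LYP-D3(BJ)/def2-SVP in the gas phase. Beside it stands a -15.2 kcal/mol reaction energy in electronic energy between the separate, relaxed molecules of the two sides at M06-2X/def2-TZVP//B3LYP-D3(BJ)/def2-SVP in the gas phase. Set against B3LYP-D3(BJ)/def2-SVP, M06-2X/def2-TZVP//B3LYP-D3(BJ)/def2-SVP raises the barrier, counted from the reactant at its lowest located minimum, by 7.8 kcal/mol, both in electronic energy in the gas phase.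

One level remains. The saddle point there lies at a 47.2 kcal/mol barrier in electronic energy above the reactant at its lowest located minimum at ωB97M-V/def2-TZVP//B3LYP-D3(BJ)/def2-SVP in the gas phase. The two sides are separated by a -13.7 kcal/mol reaction energy in electronic energy between the separate, relaxed molecules of the two sides at ωB97M-V/def2-TZVP//B3LYP-D3(BJ)/def2-SVP in the gas phase. Set against B3LYP-D3(BJ)/def2-SVP, ωB97M-V/def2-TZVP//B3LYP-D3(BJ)/def2-SVP raises the barrier, counted from the reactant at its lowest located minimum, by 6.7 kcal/mol, both in electronic energy in the gas phase.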